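When someone quotes "the barrier" of this step, which number do they actually mean?

Let us begin with the bonds, and with the step as drawn, `CCOC(=O)[N-:1]/[N+:8](C)=[N:7]/C.Cl[C:9]#[CH:3]>>CCOC(=O)[N:1]1[N:8](C)[N:7](C)[C:9](Cl)=[CH:3]1`. N7-C9 and N1-C3 are the two new bonds. N7-N8 drops to a single bond, and C9-C3 drops to a double bond. Read the labels around the ring: N1 carries the ester group, N8 and N7 each carry a methyl group, C9 carries the chlorine and C3 keeps its hydrogen. N1, N8, N7, C9 and C3 make up a ring of five atoms in the product. The negative charge on N1 and the positive charge on N8 are gone from the drawing of the product.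

As drawn, from left to right, this step is a 1,3-dipolar cycloaddition of an azimine to an alkyne.

How high is the climb from the two molecules to the saddle point between them? What happens to that height when we change the kind of energy, and what happens when we change the level of theory?

We need a convention before any energy can be named. In what follows, barriers are counted from the separated molecules; unless something else is named they are given in electronic energy, in the gas phase, at ωB97M-V/def2-TZVP//B3LYP-D3(BJ)/def2-SVP. For this saddle point the calculation gives a barrier of 10.3 kcal/mol in electronic energy above the separated molecules at ωB97M-V/def2-TZVP//B3LYP-D3(BJ)/def2-SVP in the gas phase.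

Now walk along the kinds of energy, always with the same saddle point. Zero-point energy is the next entry, and the step then has a barrier of 11.3 kcal/mol in electronic energy with zero-point energy above the separated molecules at ωB97M-V/def2-TZVP//B3LYP-D3(BJ)/def2-SVP in the gas phase. Enthalpy comes after it, with a barrier of 10.6 kcal/mol in enthalpy above the separated molecules at ωB97M-V/def2-TZVP//B3LYP-D3(BJ)/def2-SVP in the gas phase. The free energy of activation is the difference in Gibbs energy between the saddle point and the separated molecules at a given temperature and standard state. Its harmonic form stands at a barrier of 22.9 kcal/mol in free energy (harmonic, 1 atm) above the separated molecules at ωB97M-V/def2-TZVP//B3LYP-D3(BJ)/def2-SVP in the gas phase. Another treatment of the low modes yields a barrier of 23.1 kcal/mol in free energy (low modes after Grimme, 1 atm) above the separated molecules at ωB97M-V/def2-TZVP//B3LYP-D3(BJ)/def2-SVP in the gas phase. The standard state is the last choice here. Its two entries are a barrier of 21.0 kcal/mol in free energy (harmonic, 1 M) above the separated molecules at ωB97M-V/def2-TZVP//B3LYP-D3(BJ)/def2-SVP in the gas phase and a barrier of 21.3 kcal/mol in free energy (low modes after Grimme, 1 M) above the separated molecules at ωB97M-V/def2-TZVP//B3LYP-D3(BJ)/def2-SVP in the gas phase.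

Now turn to the level of theory, with the kind of energy back at its bare electronic form. Keeping the structures of the saddle point and of the minima on both sides as B3LYP-D3(BJ)/def2-SVP gave them, the barrier in electronic energy above the separated molecules in the gas phase is 4.8 kcal/mol at B3LYP-D3(BJ)/def2-SVP, 4.3 kcal/mol at B3LYP-D3(BJ)/6-31G(d), 9.8 kcal/mol at B3LYP-D3(BJ)/def2-TZVP, 3.9 kcal/mol at PBE0-D3(BJ)/def2-SVP and 10.3 kcal/mol at ωB97M-V/def2-TZVP. Against the level of the geometries, in electronic energy in the gas phase, the change from B3LYP-D3(BJ)/def2-SVP to B3LYP-D3(BJ)/def2-TZVP//B3LYP-D3(BJ)/def2-SVP raises the barrier, counted from the separated molecules, by 5.0 kcal/mol. For the other two levels, in electronic energy in the gas phase, the change from B3LYP-D3(BJ)/def2-SVP to B3LYP-D3(BJ)/6-31G(d)//B3LYP-D3(BJ)/def2-SVP moves the barrier, counted from the separated molecules, by 0.5 kcal/mol, which counts as about the same, and in electronic energy in the gas phase, the change from B3LYP-D3(BJ)/def2-SVP to PBE0-D3(BJ)/def2-SVP//B3LYP-D3(BJ)/def2-SVP moves the barrier, counted from the separated molecules, by 0.9 kcal/mol, which counts as about the same.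

Where does the step lead? The product is `CCOC(=O)N1C=C(Cl)N(C)N1C`. The step has a -53.8 kcal/mol reaction energy in electronic energy between the minima at the two ends of the path at B3LYP-D3(BJ)/def2-SVP in the gas phase. The path also has a -54.9 kcal/mol reaction energy in electronic energy between the minima at the two ends of the path at ωB97M-V/def2-TZVP//B3LYP-D3(BJ)/def2-SVP in the gas phase.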